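`C1CCC(S[C:4]([O:7][CH2:8][CH:2]=[CH2:5])=[S:9])C1`

Take only what is drawn. C4 carries three heteroatoms: S9 by a double bond, O7, and a sulfur that bears the cyclopentane ring. O7 carries an allyl chain through C8; C2 is the middle carbon of that chain, and C5 is its terminal carbon, joined to C2 by a double bond. The reaction as drawn is `C1CCC(S[C:4]([O:7][CH2:8][CH:2]=[CH2:5])=[S:9])C1>>C1CCC(S[C:4](=[O:7])[S:9][CH2:5][CH:2]=[CH2:8])C1`. As drawn, from left to right, this step is a concerted [3,3] rearrangement of an O-allylic thiono compound to the S-allylic thiolo compound.

What do the drawings demand? S9-C5 forms and O7-C8 breaks. C4-O7 rises to a double bond and S9-C4 drops to a single bond. C8-C2 rises to a double bond and C2-C5 drops to a single bond. Does the sulfur bearing the cyclopentane ring take part? The drawings keep that group on C4 on both sides.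

What could one expect from the structures alone? The forecaster reasoned that a weak carbon-sulfur double bond would give way to a strong carbon-oxygen double bond, and that the step should release much energy. It concluded that the transition state should come early. The forecaster thought that sulfur should reach C5 at long distance, so that S9-C5 would run slightly ahead of O7-C8. It pictured a single smooth passage with no hidden intermediate. The forecaster reasoned that a boat arrangement of the six reacting atoms should sit above a chair arrangement in energy. It inferred a figure for the barrier from that.

Testing all this needs two conventions. Barriers are counted from the minimum at the reactant end of the path; unless something else is named they are given in electronic energy, in the gas phase, at B3LYP-D3(BJ)/def2-SVP. This step's numbers are for its boat transition state. The bond orders are of Wiberg's kind, in the IAO basis and the charges are IAO charges.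

Where does the transition state lie? The transition state lies at 37% of the stretch of the path in which the bonds change. And what do S9-C5 and O7-C8 look like at that point? 37% into the stretch of the path in which the bonds change, the electronic energy at B3LYP-D3(BJ)/def2-SVP in the gas phase stands at 26.1 kcal/mol above the minimum at the reactant end of the path; S9-C5 is 2.58 Å long (bond order 0.31), O7-C8 is 1.92 Å long (0.41).

How high is the barrier? The calculation gives a 31.5 kcal/mol barrier in electronic energy above the minimum at the reactant end of the path at ωB97M-V/def2-TZVP//B3LYP-D3(BJ)/def2-SVP in the gas phase. Beside it stands a 26.1 kcal/mol barrier in electronic energy above the minimum at the reactant end of the path at B3LYP-D3(BJ)/def2-SVP in the gas phase. The blind forecast of 28.0 kcal/mol for the barrier in electronic energy above the minimum at the reactant end of the path at B3LYP-D3(BJ)/def2-SVP in the gas phase lies 1.9 kcal/mol over the calculated value and counts as a hit.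

Concerning the position of this saddle point, the blind forecast that the transition state would be early does not hold: the two forming and breaking bonds have made 43% of their change in bond order at the transition state, on average: by that measure (under 40% early, over 60% late) it is central; where it lies on the way, in per cent of the stretch, is another measure.

Which moves first, S9-C5 or O7-C8? O7-C8 reaches half of its change at 34% of the stretch of the path in which the bonds change, and S9-C5 reaches half of its change at 50% of that stretch. At the transition state, O7-C8 is further along than S9-C5. The blind forecast that S9-C5 would change before O7-C8 along the path is one that the numbers lean against: they put O7-C8 ahead, though not by enough on every measure for a firm call.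

As for the course of the bond changes, the forecast that the path would run in one stage holds: along the path the bonds change in one stage.

What is left of O7-C8 near the close of the stretch, and how long is S9-C5 there? 98% into the stretch of the path in which the bonds change, the electronic energy at B3LYP-D3(BJ)/def2-SVP in the gas phase stands at 6.2 kcal/mol above the minimum at the reactant end of the path; S9-C5 is 1.98 Å long (bond order 0.89), O7-C8 is 2.49 Å long (0.03). At 98% of that stretch the path is not yet at its end: the energy there lies 17.3 kcal/mol above the minimum at the product end of the path. The step has a reaction energy of -11.1 kcal/mol in electronic energy between the minima at the two ends of the path at B3LYP-D3(BJ)/def2-SVP in the gas phase.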